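Look at what sits on the reacting atoms in `CC[CH:4]=[C:8]=O.O=[C:7]=[CH:9]F>>CC[C@H:4]1[C:8](=O)[C@H:9](F)[C:7]1=O`. On the left stand two ketenes. In `CC[CH:4]=[C:8]=O`, C4 bears an ethyl group and one hydrogen, and it is double-bonded to C8, which bears only its oxygen. In `O=[C:7]=[CH:9]F`, C9 bears a fluorine and one hydrogen, and it is double-bonded to C7, which again bears only its oxygen. The step drawn here, read from left to right, is a [2+2] cycloaddition of two ketenes to a cyclobutane-1,3-dione.

Which atoms join? Read the labels on the right-hand side and you find C4 bonded to C7, and C8 bonded to C9. The carbon bearing the substituent in each molecule meets the carbonyl carbon of the other molecule. Two bonds form, C4-C7 and C8-C9, and no bond breaks. What becomes of the two carbon-carbon double bonds of the ketenes? C4-C8 drops to a single bond, and C9-C7 drops to a single bond. The two carbon-oxygen double bonds are drawn on both sides of the arrow. How many atoms does each molecule give to the new ring? Two each: C4 and C8 from the first, C7 and C9 from the second. Does anything leave? Nothing does: every atom on the left is found again on the right.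

The product is a four-membered carbon ring, with C4, C8, C9 and C7 in that order around it. C7 and C8 are now ring ketone carbons facing each other across the ring. C4 bears the ethyl group and C9 the fluorine, each with its hydrogen, and the drawing gives both atoms a defined configuration.

The geometries come from B3LYP-D3(BJ)/def2-SVP; the barriers, electronic energies in the gas phase, count from the separated molecules. 3.7 kcal/mol at B3LYP-D3(BJ)/def2-SVP, 7.3 kcal/mol at ωB97M-V/def2-TZVP: this step's barrier moves by +3.6 kcal/mol between the two. In its class, 99 steps computed alike, the same change comes to +4.6 kcal/mol in the median and to between +3.6 kcal/mol and +5.9 kcal/mol in eight of ten: this step lies at the lower edge of that span. What to allow for on a next step of this class computed alike: 1.3 kcal/mol around the barrier at B3LYP-D3(BJ)/def2-SVP with the class's median added, as in eight of ten or more of these steps. On this step itself 3.7 kcal/mol with the median added gives 8.3 kcal/mol, 1.0 kcal/mol from the 7.3 kcal/mol at ωB97M-V/def2-TZVP: within that allowance.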